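What happens to this rearrangement when you change one group, the one on the sulfur? Take the cyanomethyl member, drawn with its labels: `C[C:1](C)=[CH:2][CH2:9][O:8][S@@:6](=O)CC#N>>C[C:1](C)([CH:2]=[CH2:9])[S:6](=O)(CC#N)=[O:8]`. Read the chain from the left. C1 carries two methyl groups and is double-bonded to C2, then come C9, O8 and S6. C9-O8 breaks and C1-S6 forms, so the sulfur ends up on the carbon with the two methyl groups, and O8 stays on the sulfur alone. C1-C2 drops to a single bond, C2-C9 rises to a double bond, and O8-S6 rises to a double bond.

Now the propyl member: `CCC[S@@:6](=O)[O:8][CH2:9][CH:2]=[C:1](C)C>>CCC[S:6](=O)(=[O:8])[C:1](C)(C)[CH:2]=[CH2:9]`. The chain from C1 to S6 stays as drawn above. The group on S6 is cyanomethyl in one member and propyl in the other. Where does that put the change? Directly on an atom that gains a bond, and next to O8, which loses one.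

So what is open? How high is each barrier? What happens to the two bonds at the transition state? Where does each step end?

Barriers come first. Unless the sentence names something else, read every energy as electronic energy at ωB97M-V/def2-TZVP on geometries from B3LYP-D3(BJ)/def2-SVP in the gas phase and every barrier as measured from the reactant at its lowest located minimum. In the calculation, from the cyanomethyl member to the propyl member the barrier in electronic energy above the reactant at its lowest located minimum at ωB97M-V/def2-TZVP//B3LYP-D3(BJ)/def2-SVP in the gas phase goes up by 1.2 kcal/mol, from 32.5 kcal/mol to 33.7 kcal/mol.

Now go to the transition states, and you will need one definition. By bond order is meant the Wiberg bond order in the IAO basis, at B3LYP-D3(BJ)/def2-SVP. Start with C1-S6, the bond on the atom that carries the group: how long is it, and how far has it come? Then ask the same of C9-O8, next door to that atom. The optimised structures answer both at once: the two members are about the same in the C1-S6 distance, the C9-O8 distance, the share of its change in bond order that C1-S6 has made and the share of its change in bond order that C9-O8 has made, all at the transition state.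

Which bond is further along within each member? Take cyanomethyl: at the transition state of the cyanomethyl member, C1-S6 is less advanced than C9-O8. Now propyl: at the transition state of the propyl member, C9-O8 is further along than C1-S6.

And where on the path does the saddle point sit? Here, the transition state is central in both members.

Where does the step end? For the two products, the reaction energy in electronic energy between the reactant and the product, each at its lowest located minimum at ωB97M-V/def2-TZVP//B3LYP-D3(BJ)/def2-SVP in the gas phase for the propyl member, -10.7 kcal/mol, is lower than that for the cyanomethyl member, -7.3 kcal/mol.

One pair of barriers remains for you to set beside the first: the barrier in electronic energy above the reactant at its lowest located minimum at B3LYP-D3(BJ)/def2-SVP in the gas phase for the cyanomethyl member, 31.7 kcal/mol, and that for the propyl member, 31.7 kcal/mol, are about the same.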